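At the saddle point the reacting atoms form a ring of five, and the reaction as drawn names them: `[CH2:2]=[S+:5][O-:9].C[C:3](C)=[CH:4]c1ccncc1>>C[C:3]1(C)[O:9][S:5][CH2:2][C@@H:4]1c1ccncc1`. The transition state is exo.

Which atoms does each partner bring to that ring? Three of the five, C2, S5 and O9, belong to `[CH2:2]=[S+:5][O-:9]`, and the other two, C3 and C4, belong to `C[C:3](C)=[CH:4]c1ccncc1`. In the first partner the three atoms form an open chain. C2 is a methylene end, double-bonded to S5; S5 bears a formal positive charge and a single bond to O9, and O9 bears a formal negative charge. The two ends of this chain are C2 and O9. In the second partner C3 and C4 are joined by a double bond. C3 bears two methyl groups, and C4 bears one hydrogen and a six-membered ring holding one nitrogen, attached through the ring carbon opposite the nitrogen.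

Which end meets which? The product settles this as drawn: C2 is bonded to C4 and O9 is bonded to C3, so the methylene end lands on the carbon with the nitrogen-bearing ring, and the oxygen lands on the carbon with the two methyl groups. C2-C4 forms and O9-C3 forms in the same step. C2-S5 drops to a single bond, and C4-C3 drops to a single bond as well. S5-O9 is drawn single on both sides, and the formal charges on S5 and O9 are gone from the product.

What stands at the end of the step? The product `C[C:3]1(C)[O:9][S:5][CH2:2][C@@H:4]1c1ccncc1` holds a saturated ring of five atoms, running C3, O9, S5, C2, C4 and back to C3. C4 is the one stereocentre drawn. The nitrogen-bearing ring hangs from C4 with all its drawn bonds intact, and none of its atoms carries a label.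

How high is the barrier to this addition?

No structure was relaxed in a solvent: each number there rests on single points at the gas-phase geometries and is set against the gas phase; energies are electronic, at B3LYP-D3(BJ)/def2-SVP, the barrier counted from the complex of the two partners; 0.5 kcal/mol or less counts as about the same. The calculation gives the addition a barrier of 17.8 kcal/mol in the gas phase.

The conductor-like model raises the barrier by 0.2 kcal/mol in acetonitrile and raises it by 0.2 kcal/mol in toluene: both count as about the same as in the gas phase. SMD lowers the barrier by 0.6 kcal/mol in acetonitrile and lowers it by 0.4 kcal/mol in toluene: the second counts as about the same as in the gas phase. For acetonitrile SMD leaves the barrier 0.8 kcal/mol below the conductor-like model's, the larger of the two gaps between the models.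

The charges are IAO charges. The labelled atoms as drawn are the methylene carbon C2, the sulfur S5, the oxygen O9, the carbon C3 with the two methyl groups and the carbon C4 with the nitrogen-bearing ring; at them C2-C4 and O9-C3 form, C2-S5 drops to a single bond and C4-C3 drops to a single bond. Signs aside, the labelled atoms bear 0.37 e less charge at the transition state than at the reactant end of the path. Take 100 steps computed alike whose labelled atoms bear over 0.10 e less charge, signs aside, at the transition state: acetonitrile in the conductor-like model lowers the barrier in 31 of them, leaves it about the same in 35 and raises it in 34; this step is among the 35 with about the same barrier; in SMD acetonitrile lowers this step's barrier.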